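Draw the two aldehydes side by side: `C1COC([CH:3]=[O:9])O1` carries a 1,3-dioxolan-2-yl group on the carbonyl carbon C3, and `c1coc([CH:3]=[O:9])n1` carries an oxazol-2-yl group on that same carbon. Everything else stays put. The diene in both is `C/[CH:4]=[CH:5]/[CH:8]=[CH2:7]`, with a methyl group on its end carbon C4 and a plain methylene at its other end, C7. The reaction as drawn for the first member is `C/[CH:4]=[CH:5]/[CH:8]=[CH2:7].C1COC([CH:3]=[O:9])O1>>C[C@H:4]1[CH:5]=[CH:8][CH2:7][O:9][C@H:3]1C1OCCO1`. C4-C3 forms and C7-O9 forms, closing a ring of six atoms with one oxygen in it. Along the way C5-C8 rises to a double bond, while C3-O9, C4-C5 and C8-C7 each drop to a single bond. The one change sits directly on C3, an atom that gains a bond, and O9 beside it gains one too.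

The forecaster reasoned that whatever pulls down the empty orbital of the aldehyde should lower the barrier. It pictured the 1,3-dioxolan-2-yl group as pulling on C3 through single bonds alone. It reasoned that the oxazol-2-yl ring would conjugate with the carbonyl and would pull that orbital down further. The forecaster expected that ring to take up charge gathering on the carbonyl oxygen as well. The forecaster concluded that the oxazol-2-yl member would have the lower barrier and put a figure on the gap.

The level is ωB97M-V/def2-TZVP//B3LYP-D3(BJ)/def2-SVP in the gas phase, the energies are given in electronic energy and a barrier is counted from the separated molecules, unless something else is named. The blind forecast that the oxazol-2-yl member would have the lower barrier does not hold: the barrier in electronic energy above the separated molecules at ωB97M-V/def2-TZVP//B3LYP-D3(BJ)/def2-SVP in the gas phase for the oxazol-2-yl member, 22.4 kcal/mol, is higher than that for the 1,3-dioxolan-2-yl member, 20.4 kcal/mol. On the size of that gap, the blind forecast of 2.0 kcal/mol for the gap by which the oxazol-2-yl member would lie below the other, both barriers taken in electronic energy above the separated molecules at ωB97M-V/def2-TZVP//B3LYP-D3(BJ)/def2-SVP in the gas phase, came out 4.0 kcal/mol too large. From one member to the other, the barrier in electronic energy above the separated molecules at ωB97M-V/def2-TZVP//B3LYP-D3(BJ)/def2-SVP in the gas phase of the oxazol-2-yl member lies 2.0 kcal/mol above that of the 1,3-dioxolan-2-yl member.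

Now the two transition states, taken bond by bond. By bond order is meant the Wiberg bond order in the IAO basis, by charge the IAO charge, at B3LYP-D3(BJ)/def2-SVP. The changed group stands on C3. The bond to ask about now is C4-C3. The two members are about the same in the share of its change in bond order that C4-C3 has made, the charge on C4, the charge on C7 and the charge on C3, all at the transition state. The other new bond starts from O9, the oxygen right beside C3, and runs to C7. In the calculation, the share of its change in bond order that C7-O9 has made at the transition state of the 1,3-dioxolan-2-yl member, 36%, is smaller than that at the transition state of the oxazol-2-yl member, 43%. At O9 itself, the charge on O9 at the transition state of the oxazol-2-yl member, -0.42 e, is more positive than that at the transition state of the 1,3-dioxolan-2-yl member, -0.46 e. Placing each transition state on its path, the transition state is central in both members.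

The step ends in the ring of six atoms, with C4-C3 and C7-O9 in place. For the step as a whole, the reaction energy in electronic energy between the separate, relaxed molecules of the two sides at ωB97M-V/def2-TZVP//B3LYP-D3(BJ)/def2-SVP in the gas phase for the oxazol-2-yl member, -25.2 kcal/mol, is higher than that for the 1,3-dioxolan-2-yl member, -29.4 kcal/mol. Last, as a second pair of barriers to read beside the first, the barrier in electronic energy above the separated molecules at B3LYP-D3(BJ)/def2-SVP in the gas phase for the 1,3-dioxolan-2-yl member, 14.4 kcal/mol, is lower than that for the oxazol-2-yl member, 17.4 kcal/mol.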